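`FC(F)(F)[C:3]#[N+:1][O-:2].C[C:8](C)=[CH2:5]`

Two bonds have to be made in this step, C3-C8 and O2-C5, and none is drawn as broken. The partners are `FC(F)(F)[C:3]#[N+:1][O-:2]`, in which C3 carries the trifluoromethyl group and is joined through N1 to the oxide oxygen O2, and `C[C:8](C)=[CH2:5]`, in which C8 carries two methyl groups and C5 is the methylene end. In the product `C[C:8]1(C)[C:3](C(F)(F)F)=[N:1][O:2][CH2:5]1` the C3-N1 bond drops to a double bond and the C8-C5 bond drops to a single bond. As drawn, the product holds a ring of five atoms, with the dimethyl-bearing carbon next to the carbon that carries the trifluoromethyl group and the methylene end on oxygen. At the saddle point the reacting atoms form a ring of five atoms.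

The saddle point and the minima on both sides of it were optimised at B3LYP-D3(BJ)/def2-SVP in the gas phase; every other level discussed below is a single point on those structures. What this case can show is therefore limited to one matter. How high is the barrier at the level of the geometries, and what does each of the other levels give for the same step? How does the reaction energy come out at each of them? A word on convention is needed at this point: unless something else is named, an energy here is an electronic energy at B3LYP-D3(BJ)/def2-SVP in the gas phase, and a barrier is counted from the separated molecules.

For the climb to the saddle point, the barrier in electronic energy above the separated molecules in the gas phase, always with the saddle point and the minima on both sides as optimised at B3LYP-D3(BJ)/def2-SVP, comes to 9.5 kcal/mol at B3LYP-D3(BJ)/def2-SVP, 14.5 kcal/mol at B3LYP/6-31G(d), 7.4 kcal/mol at B3LYP-D3(BJ)/6-31G(d), 12.8 kcal/mol at M06-2X/6-31G(d), 17.6 kcal/mol at M06-2X/def2-TZVP and 16.9 kcal/mol at ωB97X-D/def2-TZVP.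

The reaction energies form a separate series. The level of the geometries yields a reaction energy in electronic energy between the separate, relaxed molecules of the two sides at B3LYP-D3(BJ)/def2-SVP in the gas phase that comes to -47.6 kcal/mol. Next stands a reaction energy in electronic energy between the separate, relaxed molecules of the two sides at B3LYP/6-31G(d)//B3LYP-D3(BJ)/def2-SVP in the gas phase that comes to -44.4 kcal/mol. With the dispersion-corrected variant one obtains a reaction energy in electronic energy between the separate, relaxed molecules of the two sides at B3LYP-D3(BJ)/6-31G(d)//B3LYP-D3(BJ)/def2-SVP in the gas phase that comes to -51.6 kcal/mol. The fourth entry is a reaction energy in electronic energy between the separate, relaxed molecules of the two sides at M06-2X/6-31G(d)//B3LYP-D3(BJ)/def2-SVP in the gas phase that comes to -59.3 kcal/mol. It is accompanied by a reaction energy in electronic energy between the separate, relaxed molecules of the two sides at M06-2X/def2-TZVP//B3LYP-D3(BJ)/def2-SVP in the gas phase that comes to -51.9 kcal/mol. The series closes with a reaction energy in electronic energy between the separate, relaxed molecules of the two sides at ωB97X-D/def2-TZVP//B3LYP-D3(BJ)/def2-SVP in the gas phase that comes to -49.5 kcal/mol.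

The barriers can then be restated as shifts, in the same order of levels. Set against B3LYP-D3(BJ)/def2-SVP, B3LYP/6-31G(d)//B3LYP-D3(BJ)/def2-SVP raises the barrier, counted from the separated molecules, by 5.1 kcal/mol, both in electronic energy in the gas phase. Set against B3LYP-D3(BJ)/def2-SVP, B3LYP-D3(BJ)/6-31G(d)//B3LYP-D3(BJ)/def2-SVP lowers the barrier, counted from the separated molecules, by 2.1 kcal/mol, both in electronic energy in the gas phase. Set against B3LYP-D3(BJ)/def2-SVP, M06-2X/6-31G(d)//B3LYP-D3(BJ)/def2-SVP raises the barrier, counted from the separated molecules, by 3.4 kcal/mol, both in electronic energy in the gas phase. Set against B3LYP-D3(BJ)/def2-SVP, M06-2X/def2-TZVP//B3LYP-D3(BJ)/def2-SVP raises the barrier, counted from the separated molecules, by 8.1 kcal/mol, both in electronic energy in the gas phase. Set against B3LYP-D3(BJ)/def2-SVP, ωB97X-D/def2-TZVP//B3LYP-D3(BJ)/def2-SVP raises the barrier, counted from the separated molecules, by 7.5 kcal/mol, both in electronic energy in the gas phase.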